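The bonds to sort out in `N[C:6](=[O:2])[O:10][C:5](O)([OH:1])[CH3:4]>>N[C:6]([OH:2])([O:10][C:5](O)=[O:1])[CH3:4]` are C4-C6 and O2-H1, which form, and C5-C4 and O1-H1, which break. In this step, as in every member of its class, a carbon-carbon bond forms, a hydrogen-oxygen bond forms, a carbon-carbon bond breaks, a hydrogen-oxygen bond breaks, a carbon-oxygen single bond becomes a double bond and a carbon-oxygen double bond becomes a single bond; the members are steps that start from one molecule, all from two public data sets and recomputed here. The class takes in which changing bonds share an atom and leaves out all else in a structure; in size the members go up to 10 non-hydrogen atoms. Start with the reactant, a neutral open-chain carbamate ester. O10 bridges the carbonyl carbon C6 and the tetrahedral carbon C5. C6 carries the amino group and the double bond to O2. C5 carries the methyl carbon C4 and two hydroxyl groups, one of them O1-H1. The reacting atoms are spread over both ends of that bridge: the methyl group sits on C5 and has to end up on C6, and H1 sits on O1 and has to end up on O2. C5-O1 rises to a double bond, and C6-O2 drops to a single bond. The product is a carbonate half ester, again an open chain: C6 now bears the methyl carbon C4, the amino group, the new hydroxyl O2-H1 and O10, while C5 bears the double-bonded O1, a hydroxyl group and O10. At the saddle point six of the seven named atoms form a ring, and the other lies outside it. On geometries from B3LYP-D3(BJ)/def2-SVP throughout: electronic energies in the gas phase, with barriers from the minimum at the reactant end of the path. This step's barrier reads 78.7 kcal/mol at B3LYP-D3(BJ)/def2-SVP and 80.8 kcal/mol at ωB97M-V/def2-TZVP, a move by +2.1 kcal/mol. Among the 178 steps of its class computed alike the median move is +4.3 kcal/mol; between +1.9 kcal/mol and +7.0 kcal/mol lie eight of ten: this step lies inside that span. The barrier at ωB97M-V/def2-TZVP of a next step computed alike is estimated by its barrier at B3LYP-D3(BJ)/def2-SVP with the class's median added, give or take 2.7 kcal/mol: eight of ten or more of the counted steps lay inside. Left as it stands, this step's 78.7 kcal/mol at B3LYP-D3(BJ)/def2-SVP lies 2.1 kcal/mol from its barrier at ωB97M-V/def2-TZVP; adding the median gives 83.0 kcal/mol and leaves 2.2 kcal/mol: within the allowance; on this step the median added makes the miss larger, not smaller. This step belongs to the 178 steps counted.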